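What happens to the bonds in the step `CC(=O)[C:9]#[N+:3][O-:7].C/[CH:4]=[CH:1]/C>>CC(=O)[C:9]1=[N:3][O:7][C@H:1](C)[C@H:4]1C`, and how high is its barrier?

Start with the drawn structures. The first partner is a nitrile oxide, a chain of three atoms: C9, N3 and O7. C9 carries the acetyl group, whose carbonyl carbon is bonded directly to it, and a triple bond joins C9 to N3. N3 bears a formal positive charge and has no further substituent. O7 stands at the other end of the chain and bears a formal negative charge. The chain therefore has two ends open to new bonds, C9 and O7.

The second partner is an alkene, drawn trans. A double bond joins C4 to C1, and each of these carbons carries one methyl group and one hydrogen. C1 and C4 bear the same groups, so whichever of them bonds to C9, the product has the same connectivity.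

Now the product as drawn. C9 is bonded to C4, and O7 is bonded to C1, so the two ends of the chain are joined to the two ends of the double bond. Two bonds form, C9-C4 and O7-C1, and they close a ring of five atoms: C9, N3, O7, C1 and C4. C9-N3 drops to a double bond, and C4-C1 drops to a single bond. The product is drawn with no formal charges. The acetyl group stays on C9, and no bond of its carbonyl group changes as drawn. The methyl groups stay on C1 and C4, which are now stereocentres, each still bearing its hydrogen. O7 now stands in the ring between N3 and C1. The whole change is one step, and at its saddle point the reacting atoms form a ring of five atoms.

No structure was relaxed in a solvent: each number there rests on single points at the gas-phase geometries and is set against the gas phase; energies are electronic, at B3LYP-D3(BJ)/def2-SVP, the barrier counted from the complex of the two partners; 0.5 kcal/mol or less counts as about the same.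

For this step the calculation gives a barrier of 11.2 kcal/mol in the gas phase.

Acetonitrile raises the barrier by 0.3 kcal/mol in the conductor-like model and raises it by 0.8 kcal/mol in SMD: the first counts as about the same as in the gas phase.

Toluene raises the barrier by 0.1 kcal/mol in the conductor-like model and raises it by 0.7 kcal/mol in SMD: the first counts as about the same as in the gas phase.

Acetonitrile and toluene leave the barrier about where the other does, 0.2 kcal/mol apart, both in the conductor-like model.

The charges are IAO charges.

The labelled atoms are C9, N3 and O7 of the nitrile oxide chain and C1 and C4 of the alkene; at them C9-C4 and O7-C1 form, C9-N3 drops to a double bond and C4-C1 drops to a single bond.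

The labelled atoms bear 0.23 e less charge, whatever its sign, at the transition state than at the reactant end of the path.

Take 100 steps computed alike whose labelled atoms bear over 0.10 e less charge, signs aside, at the transition state: acetonitrile in the conductor-like model lowers the barrier in 31 of them, leaves it about the same in 36 and raises it in 33; this step is among the 36 with about the same barrier; in SMD acetonitrile raises this step's barrier.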